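`FC(F)(F)C[C:9]1([Cl:8])[N:3]=[N:5]1>>FC(F)(F)C[C:9][Cl:8].[N:3]#[N:5]`

`COC(=O)OC[C:9]1([Cl:8])[N:3]=[N:5]1>>COC(=O)OC[C:9][Cl:8].[N:3]#[N:5]`

The two reactions shown share their class: either one, taken from left to right as drawn, is a loss of dinitrogen from a diazirine to a carbene.

The single change between the two structures is one group: the trifluoromethyl member has a trifluoromethyl group where the methoxycarbonyloxy member has a methoxycarbonyloxy group. On the left-hand side of each reaction stands one molecule, a three-membered ring of C9, N3 and N5, with a double bond between the two nitrogens. The ring carbon C9 bears Cl8 and a methylene carbon. On the right-hand side stand two separate molecules. One is the carbene, which keeps C9, Cl8 and the side chain. The other is dinitrogen, made of N3 and N5. In both members the bonds C9-N3 and C9-N5 are gone, and the ring with them. N3-N5, double on the left, is a triple bond on the right. No bond joins a pair of atoms that was unbonded on the left. The changed group is attached to the methylene carbon, through its own carbon in the trifluoromethyl member and through an oxygen in the methoxycarbonyloxy member. On both sides, one carbon stands between the group and C9, and dinitrogen holds no part of it.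

Both reaction energies are defined alike: the difference between the separate, relaxed molecules of the two sides, with the left-hand side subtracted; two reaction energies within 1.0 kcal/mol of each other are too close to call; otherwise the more negative one is named as the lower; the level B3LYP-D3(BJ)/def2-SVP and electronic energy are common to the four reaction energies; structures are not part of the comparison: reactants and products are the gas-phase ones in both media.

In the gas phase the trifluoromethyl member shows a reaction energy of 15.6 kcal/mol, the methoxycarbonyloxy member one of 11.4 kcal/mol: the methoxycarbonyloxy member is lower in reaction energy by 4.2 kcal/mol.

For the reaction energy in a conductor-like polarizable continuum model of toluene the calculation returns 14.7 kcal/mol for the trifluoromethyl member and 10.4 kcal/mol for the methoxycarbonyloxy member; the difference comes to 4.3 kcal/mol, and the lower value belongs to the methoxycarbonyloxy member.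

The difference, the methoxycarbonyloxy member's reaction energy less the trifluoromethyl member's, is itself a reaction energy: that of a formal exchange, the methoxycarbonyloxy member's reaction run forwards and the trifluoromethyl member's run backwards.

The trifluoromethyl member's reaction energy shifts by -0.9 kcal/mol between the gas phase and the conductor-like model of toluene; the methoxycarbonyloxy member's shifts by -1.0 kcal/mol; the difference between the two changes by 0.1 kcal/mol, from -4.2 kcal/mol to -4.3 kcal/mol.

For this class the count runs over 75 pairs, which draw on 57 reactions: this change of medium shifts a reaction energy by 0.9 kcal/mol and the difference within a pair by 0.1 kcal/mol, median sizes; in eight pairs out of ten the difference changes by at most 0.3 kcal/mol; for the 55 pairs that can be ranked in the gas phase, the ranking in the conductor-like model of toluene is the same in 54, reversed in none and too close to call in 1; that count includes this pair.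

On a further pair from this class, no correction is applied: the difference in the gas phase is taken over in the conductor-like model of toluene, and eight times out of ten that misses by 0.3 kcal/mol or less; the lower member stays the lower in 54 of 55 pairs that can be ranked; one reaction energy alone shifts by 0.9 kcal/mol in the median, at least double the 0.1 kcal/mol of a difference; agreement between the two settings is counted; the accuracy of the continuum model is a separate matter.

This pair's own difference changes by 0.1 kcal/mol between the two settings, within the rule's 0.3 kcal/mol; and the methoxycarbonyloxy member keeps the lower reaction energy from the gas phase to the conductor-like model of toluene.

How often such an estimate holds was counted on some computed cases of the class; for further cases it may hold less often.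

B3LYP-D3(BJ)/def2-SVP puts the gas-phase reaction energies too high: on the same geometries ωB97M-V/def2-TZVP gives +9.2 kcal/mol for the trifluoromethyl member and +5.4 kcal/mol for the methoxycarbonyloxy member.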